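We have two molecules on the board, and we draw them beside their product: `C[N:1]=[C:8]=Nc1ccco1.C[C:4](=[O:2])[OH:5]>>C[NH:1]/[C:8](=N/c1ccco1)[O:2][C:4](C)=[O:5]`. In the left-hand molecule, N1 carries a methyl group and is doubly bonded to C8. C8 is doubly bonded to a second nitrogen as well, and that nitrogen bears a furan ring, joined through the ring carbon next to the ring oxygen. The ring has five atoms. The partner is acetic acid: C4 carries a methyl group, a doubly bonded O2 and a singly bonded O5, and O5 carries H5.

Now we read across to the right. N1-H5 forms, C8-O2 forms and O5-H5 breaks. N1-C8 drops to a single bond, O2-C4 drops to a single bond and C4-O5 rises to a double bond. The step drawn here, read from left to right, is an addition of a carboxylic acid to a carbodiimide over a ring of six, giving the O-acylisourea.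

The saddle point and the minima on both sides were optimised at B3LYP-D3(BJ)/def2-SVP, and every other level we come to is a single point on those geometries. How high is this saddle point at each level? How far apart in energy are the two sides? And how far does each barrier stand from the one at the level of the optimisation? Barriers are counted from the separated molecules; unless something else is named they are given in electronic energy, in the gas phase, at B3LYP-D3(BJ)/def2-SVP.

For our saddle point, the calculation gives a barrier of 4.1 kcal/mol in electronic energy above the separated molecules at B3LYP-D3(BJ)/def2-SVP in the gas phase. Now the single points, one level after another. The opening single point yields a barrier of 7.5 kcal/mol in electronic energy above the separated molecules at PBE0-D3(BJ)/def2-TZVP//B3LYP-D3(BJ)/def2-SVP in the gas phase. Next in the row stands a barrier of 11.7 kcal/mol in electronic energy above the separated molecules at M06-2X/def2-TZVP//B3LYP-D3(BJ)/def2-SVP in the gas phase. Then comes a barrier of 10.2 kcal/mol in electronic energy above the separated molecules at ωB97M-V/def2-TZVP//B3LYP-D3(BJ)/def2-SVP in the gas phase. The row closes with a barrier of 11.1 kcal/mol in electronic energy above the separated molecules at ωB97X-D/6-311+G(d,p)//B3LYP-D3(BJ)/def2-SVP in the gas phase.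

Now we turn to the two ends of the step. We start from a reaction energy in electronic energy between the separate, relaxed molecules of the two sides at B3LYP-D3(BJ)/def2-SVP in the gas phase that comes to -22.3 kcal/mol. The single points then give a reaction energy in electronic energy between the separate, relaxed molecules of the two sides at PBE0-D3(BJ)/def2-TZVP//B3LYP-D3(BJ)/def2-SVP in the gas phase that comes to -19.9 kcal/mol. Beside it we write a reaction energy in electronic energy between the separate, relaxed molecules of the two sides at M06-2X/def2-TZVP//B3LYP-D3(BJ)/def2-SVP in the gas phase that comes to -19.3 kcal/mol. The next line on the board carries a reaction energy in electronic energy between the separate, relaxed molecules of the two sides at ωB97M-V/def2-TZVP//B3LYP-D3(BJ)/def2-SVP in the gas phase that comes to -20.3 kcal/mol. The row ends with a reaction energy in electronic energy between the separate, relaxed molecules of the two sides at ωB97X-D/6-311+G(d,p)//B3LYP-D3(BJ)/def2-SVP in the gas phase that comes to -18.9 kcal/mol.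

Back to the barriers, where we set each single point against the level of the optimisation, in the same order as before. Taking the opening entry, set against B3LYP-D3(BJ)/def2-SVP, PBE0-D3(BJ)/def2-TZVP//B3LYP-D3(BJ)/def2-SVP raises the barrier, counted from the separated molecules, by 3.4 kcal/mol, both in electronic energy in the gas phase. Next, set against B3LYP-D3(BJ)/def2-SVP, M06-2X/def2-TZVP//B3LYP-D3(BJ)/def2-SVP raises the barrier, counted from the separated molecules, by 7.6 kcal/mol, both in electronic energy in the gas phase. For the third entry, set against B3LYP-D3(BJ)/def2-SVP, ωB97M-V/def2-TZVP//B3LYP-D3(BJ)/def2-SVP raises the barrier, counted from the separated molecules, by 6.1 kcal/mol, both in electronic energy in the gas phase. And to close the row, set against B3LYP-D3(BJ)/def2-SVP, ωB97X-D/6-311+G(d,p)//B3LYP-D3(BJ)/def2-SVP raises the barrier, counted from the separated molecules, by 7.0 kcal/mol, both in electronic energy in the gas phase.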